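The ethyl member: `CC[C:5]1=[CH:8][O:3][C:4]1(C)C>>CC[C:5]([CH:8]=[O:3])=[C:4](C)C`

The fluoro member: `C[C:4]1(C)[O:3][CH:8]=[C:5]1F>>C[C:4](C)=[C:5](F)[CH:8]=[O:3]`

Taken from left to right as drawn, the one reaction is a four-electron ring opening of a 2H-oxete and so is the other.

One change separates the two structures: C5 carries an ethyl group in the ethyl member and a fluorine atom in the fluoro member. Left-hand side, both members: a four-membered ring with one oxygen atom in it. Ring path: O3, C4, C5, C8, back to O3, with the double bond between C8 and C5. Right-hand side, both members: an open chain, O3 on C8, C8 on C5, C5 on C4. O3-C4 breaks, so the ring is gone. O3-C8 rises to a double bond. C5-C4 rises to a double bond. C8-C5 drops to a single bond. Note for later: the varied group sits directly on C5, an atom whose bonds change, on both sides. Left, it is on a ring carbon of the C8-C5 double bond; right, it is on a carbon of the C5-C4 double bond, next to C8.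

Lower means more negative or less positive, and a lower member is named only where the two differ by more than 1.0 kcal/mol; the four numbers rest on the structures optimised in the gas phase; neither the kind of energy nor the level changes: each number is an electronic reaction energy at B3LYP-D3(BJ)/def2-SVP; right-hand side less left-hand side, taken between the reactant and the product, each at its lowest located minimum: that is either member's reaction energy.

For the reaction energy in the gas phase the calculation returns -23.0 kcal/mol for the ethyl member and -32.5 kcal/mol for the fluoro member: a difference of 9.5 kcal/mol, and the fluoro member lies lower.

The reaction energies in a conductor-like polarizable continuum model of acetonitrile are -23.7 kcal/mol (the ethyl member) and -33.0 kcal/mol (the fluoro member); the two differ by 9.3 kcal/mol, with the fluoro member the lower.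

The fluoro member's reaction energy less the ethyl member's equals the energy of an exchange on paper, in which the fluoro member's reaction runs forwards and the ethyl member's backwards.

Putting the conductor-like model of acetonitrile in place of the gas phase shifts the ethyl member's reaction energy by -0.7 kcal/mol and the fluoro member's by -0.5 kcal/mol; that takes the difference from -9.5 kcal/mol to -9.3 kcal/mol: a change of 0.2 kcal/mol.

For 368 pairs from 264 reactions of the class, 0.6 kcal/mol is the median size of a difference's change, 1.0 kcal/mol that of a reaction energy's shift; in eight pairs out of ten the change is 1.1 kcal/mol or less; for the 303 pairs that can be ranked in the gas phase, the ranking in the conductor-like model of acetonitrile is the same in 289, reversed in none and too close to call in 14; this pair was itself counted.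

For a pair of the class that was not counted, the difference in the gas phase serves as the estimate in the conductor-like model of acetonitrile, to within 1.1 kcal/mol eight times out of ten; the lower member stays the lower in 289 of 303 pairs that can be ranked; for a single reaction energy the median shift is 1.0 kcal/mol, above the difference's 0.6 kcal/mol yet under two times that; the accuracy of the continuum model is not what these counts test.

The rule, applied to this pair, misses by 0.2 kcal/mol, within the 1.1 kcal/mol allowed; the fluoro member stays the lower member, in the gas phase and in the conductor-like model of acetonitrile.

How often such an estimate holds was counted on some computed cases of the class; for further cases it may hold less often.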